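What could the forecaster see? It had the structures of the two molecules, the bonds that change, the level, the medium and the question asked. It had no number of the calculation. The step as drawn is `Fc1cccc([N:9]=[N+:2]=[N-:1])c1.CC(=O)N[C:5](C)=[CH2:8]>>CC(=O)N[C@:5]1(C)[N:1]=[N:2][N:9](c2cccc(F)c2)[CH2:8]1`. The step drawn here, read from left to right, is a 1,3-dipolar cycloaddition of an azide to an alkene. Partner A is `[N-:1]=[N+:2]=[N:9]c1cccc(F)c1`, which bears N1, N2 and N9, and partner B is `[CH2:8]=[C:5](C)NC(C)=O`, which bears C5 and C8. In the drawn product N9 is bonded to C8 and N1 to C5, so a ring of five atoms closes through N1, N2, N9, C8 and C5. N9 carries the fluorophenyl ring. C5 carries a methyl group and the nitrogen of the acetamide group, and C8 is the methylene end of the double bond.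

Which end of the alkene should meet which end of the azide? The forecaster reasoned that the amide nitrogen donated into the double bond. It reasoned that this placed the highest electron density on C8. The forecaster mistook N9 for the electrophilic end of the azide, which is in fact the terminal nitrogen N1, and from that premise the forecaster concluded that the main orbital interaction joined C8 and N9.

How long should the two forming bonds be at the transition state? The forecaster expected N9-C8 to be the shorter of the two. It expected N1-C5 to stay long because C5 was the internal, substituted carbon.

How high should the barrier be? The forecaster reasoned that what it took for a reasonable electronic match, on its mistaken view of the azide, would meet two costs. These costs should be the bending of the linear azide and the pyramidalizing of the alkene carbons.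

What should the transition state look like? The forecaster pictured both bonds still long. It concluded that the transition state would look like the reactants and stand early on the path.

Now the calculation, starting with the energies. Unless something else is named, an energy here is an electronic energy at ωB97M-V/def2-TZVP on geometries from B3LYP-D3(BJ)/def2-SVP in the gas phase and a barrier is counted from the complex of the two partners. The step comes out with a reaction energy that comes to -25.2 kcal/mol between the minima at the two ends of the path, in electronic energy at ωB97M-V/def2-TZVP//B3LYP-D3(BJ)/def2-SVP in the gas phase. For the climb the calculation gives a barrier of 27.3 kcal/mol above the complex of the two partners, in electronic energy at ωB97M-V/def2-TZVP//B3LYP-D3(BJ)/def2-SVP in the gas phase. The blind forecast of 16.0 kcal/mol for the barrier in electronic energy above the complex of the two partners at ωB97M-V/def2-TZVP//B3LYP-D3(BJ)/def2-SVP in the gas phase proved 11.3 kcal/mol too low.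

Then the two forming bonds, each in turn. The optimised structure has an N9-C8 distance of 2.11 Å at the transition state. The forecast of 2.05 Å for N9-C8 proved 0.06 Å too short, which counts as a hit. The finished ring has an N9-C8 distance of 1.45 Å at the product end of the path and an N1-C5 distance of 1.50 Å. On the bond to the substituted carbon, the optimised structure has an N1-C5 distance of 2.18 Å at the transition state. The forecast of 2.45 Å for N1-C5 proved 0.27 Å too long.

How much charge has moved between the partners by this point? The charges are IAO charges and the bond orders are of Wiberg's kind, in the IAO basis, at B3LYP-D3(BJ)/def2-SVP. Partner A has taken up 0.09 e of charge at the transition state, and partner B has given up 0.09 e of charge at the transition state.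

How far have the forming bonds come? The calculation assigns an N9-C8 bond order of 0.35 at the transition state and an N1-C5 bond order of 0.32. N9-C8 has covered 36% of the way to its product bond order, and N1-C5 has covered 34% of the way to its product bond order. The two forming bonds have made 35% of their change in bond order on average.

Bonds inside the two partners come next. The same structure has an N9-N2 bond order of 1.38, an N1-N2 bond order of 2.09 and a C8-C5 bond order of 1.47. Along the path the bonds change in one stage.

The look of the transition state remains to be settled. The blind forecast that the transition state would be early holds: this is an early transition state.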